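`Cl[C:8]#[N+:9][N-:4]c1ccccc1.C[CH:5]=[CH2:2]>>C[C@H:5]1[C:8](Cl)=[N:9][N:4](c2ccccc2)[CH2:2]1`

`Cl[C:8]#[N+:9][N-:4]c1ccccc1.O=C[CH:5]=[CH2:2]>>O=C[C@@H:5]1[C:8](Cl)=[N:9][N:4](c2ccccc2)[CH2:2]1`

The two reactions shown share their class: either one, taken from left to right as drawn, is a 1,3-dipolar cycloaddition of a nitrile imine to an alkene.

In both the methyl member and the formyl member, the left-hand side holds the same nitrile imine: C8 carries chlorine and a triple bond to N9, N9 is bonded to N4, and N4 carries a phenyl ring; N9 bears a formal positive charge and N4 a formal negative charge. Beside it stands an alkene with the double bond C5-C2, in which C2 is a terminal methylene end. The right-hand side of each member is a single molecule, a five-membered ring of C5, C8, N9, N4 and C2, with no formal charges. Two new bonds stand there that the left-hand side lacks: C8-C5 forms and N4-C2 forms. C5-C2 drops to a single bond, and the atoms C8 and N9 are joined by a double bond in the ring where the left-hand side has a triple bond. No pair of atoms bonded on the left-hand side is unbonded on the right-hand side. The one changed group is the substituent on C5: a methyl group in the methyl member, a formyl group in the formyl member. On each side it sits directly on C5, an atom whose bonds change; on the right-hand side C5 is the ring carbon bonded to C8 and C2.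

The four numbers rest on the structures optimised in the gas phase; the four reaction energies are electronic energies, computed at B3LYP-D3(BJ)/def2-SVP; for both members the reaction energy is taken between the separate, relaxed molecules of the two sides, right-hand side less left-hand side; lower means further towards the negative; at 1.0 kcal/mol or less apart, two reaction energies are too close to call.

In the gas phase, -71.2 kcal/mol is computed as the reaction energy of the methyl member, -67.5 kcal/mol as that of the formyl member: the methyl member is lower in reaction energy by 3.7 kcal/mol.

For the reaction energy in a conductor-like polarizable continuum model of toluene the calculation returns -71.6 kcal/mol for the methyl member and -67.3 kcal/mol for the formyl member; the difference comes to 4.3 kcal/mol, and the lower value belongs to the methyl member.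

Subtracting the methyl member's reaction energy from the formyl member's gives the energy of a formal exchange: the formyl member's reaction forwards, the methyl member's backwards.

On going from the gas phase to the conductor-like model of toluene the reaction energy of the methyl member shifts by -0.4 kcal/mol, the one of the formyl member by +0.2 kcal/mol; the difference was +3.7 kcal/mol and becomes +4.3 kcal/mol: a change of 0.6 kcal/mol.

In this class, where 149 pairs of 178 reactions are counted, one reaction energy shifts by 0.7 kcal/mol and a pair's difference by 0.4 kcal/mol (median sizes); in eight pairs out of ten the difference changes by 0.6 kcal/mol at most; a lower member is named in the gas phase in 101 pairs; in the conductor-like model of toluene that member stays lower in 92, gives way in none, and the call is too close in 9; this pair was itself counted.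

In the case of one more pair from this class, estimate the difference in the conductor-like model of toluene by the one in the gas phase; eight times out of ten the two lie within 0.6 kcal/mol; in 92 of the 101 ranked pairs the lower member stays the same; for a single reaction energy the median shift is 0.7 kcal/mol, above the difference's 0.4 kcal/mol yet under two times that; what is measured is the change of medium, not the error of the continuum model.

Carried over unchanged, this pair's difference would be off by 0.6 kcal/mol, within the 0.6 kcal/mol allowed; in the gas phase as in the conductor-like model of toluene, the lower reaction energy belongs to the methyl member.

How often such an estimate holds was counted on some computed cases of the class; for further cases it may hold less often.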